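Bonds to make and break, by atom label, in this step: `C/[N:5]=[C:2](\c1ccc(-c2cccc(F)c2)cc1)[N:1]=[N+:6]=[N-:4]>>C[n:5]1[c:2](-c2ccc(-c3cccc(F)c3)cc2)[n:1][n:6][n:4]1`. The step drawn here, read from left to right, is an azide-tetrazole ring closure.

N5-N4 is the one new bond, and no link between two atoms on the left-hand side is gone on the right-hand side. The reactant is an open-chain azide. The azide chain of N1, N6 and N4 hangs off C2, with a formal plus charge on N6 and a formal minus charge on the terminal N4. N5 is an imine nitrogen, double-bonded to C2, and it carries a methyl group. C2 also bears a phenyl ring, which has a second phenyl ring at its para position, and that second ring has a fluorine meta to the link between the two rings.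

The product is a tetrazole, a five-membered ring of four nitrogens and one carbon, drawn with no formal charges. The new bond joins the two ends of the chain N5, C2, N1, N6, N4, so a ring closes. N5 has two bonded neighbours on the left and three on the right; N4 has one on the left and two on the right. Writing the ring with alternating single and double bonds, C2-N1 rises to a double bond, and N5-C2 and N1-N6 each drop to a single bond. The formal charges on N6 and N4 are gone on the right-hand side.

A single level serves throughout, B3LYP-D3(BJ)/def2-SVP in the gas phase, for geometries and harmonic frequencies too; a reaction energy here is the product side's energy less the reactant side's, taken between the reactant and the product, each at its lowest located minimum; the class is one in which one molecule becomes another; each species counts as an ideal gas at 1 atm, 298.15 K. A correction of +2.5 kcal/mol leads from this step's reaction energy of -18.1 kcal/mol in electronic energy to -15.6 kcal/mol in free energy. The entropy term alone comes to +1.5 kcal/mol: as many molecules leave as entered, and what changes is mostly vibration; zero-point energy and thermal enthalpy make up the other +1.0 kcal/mol of the correction. For the 14,077 computed steps of whatever class in which one molecule becomes another, the largest with 26 non-hydrogen atoms, around a median of 0.0 kcal/mol, four in five of the corrections lie from -1.7 kcal/mol to +2.8 kcal/mol; a step of an unknown class can go by its electronic reaction energy alone, give or take 2.8 kcal/mol. Counting this class alone, 401 steps give a median correction of +2.2 kcal/mol, four in five between +1.9 kcal/mol and +2.7 kcal/mol; this step lies inside that range. Knowing the class sharpens the estimate: add 2.2 kcal/mol to the electronic reaction energy of a further step to reach the one in free energy, margin 0.5 kcal/mol (how far that range reaches from its median); such a margin covers the correction alone and says nothing of how accurate either reaction energy is. On this step the coarser rule adds nothing: -18.1 kcal/mol against -15.6 kcal/mol computed, 2.5 kcal/mol apart, inside the coarser rule's margin of 2.8 kcal/mol. The class's rule on this step: -18.1 kcal/mol plus 2.2 kcal/mol gives -15.9 kcal/mol, 0.3 kcal/mol from the computed -15.6 kcal/mol, inside the class's margin of 0.5 kcal/mol; of the two the class's rule lands nearer.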